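`[Pd+:6]([c:5]1ccc(C(O)=O)c[n+]1[O-])(<-[OH:2][B-:4]([c:1]1sccc1)(O)O)<-[P:3](C1CCCCC1)(c1c(cccc1)-c1c(OC)cccc1OC)C1CCCCC1`

Next to the metal sit the phosphorus P3 of a phosphine, the ring carbon C5 of a pyridine oxide, and the hydroxyl oxygen O2 of a boronate, and the step runs like this: `[Pd+:6]([c:5]1ccc(C(O)=O)c[n+]1[O-])(<-[OH:2][B-:4]([c:1]1sccc1)(O)O)<-[P:3](C1CCCCC1)(c1c(cccc1)-c1c(OC)cccc1OC)C1CCCCC1>>[Pd:6]([c:1]1sccc1)(<-[OH:2][B:4](O)O)([c:5]1[n+]([O-])cc(C(O)=O)cc1)<-[P:3](C1CCCCC1)(c1c(cccc1)-c1c(OC)cccc1OC)C1CCCCC1`. What happens here is an aryl transfer from boron to palladium (a transmetalation). The drawing puts a formal plus charge on Pd6 and a formal minus charge on B4. Both energies and geometries come from a neural network potential, OrbMol v2. The phosphine is dimethoxybiphenylyl dicyclohexylphosphine, bound through P3. Its biaryl arm carries a pair of methoxy groups on the far ring, and a pair of cyclohexyl rings complete the phosphorus. The pyridine ring has its oxidised nitrogen directly beside C5 and a carboxylic acid further round. B4 holds O2, a further pair of hydroxyl groups and a thiophene ring, attached at C1, the ring carbon beside sulfur. That thienyl group is the traveller. The bond Pd6-C1 is completed, and C1-B4 is lost.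

The drawing leaves some things open. How far has C1 already travelled toward the metal at the start? What ends up opposite what on Pd6? Does O2 let go of the metal during the transfer? What happens to the geometry around B4 as it loses its carbon? And what does the crossing cost?

Only this step of the coupling was computed, starting from the bound boronate. At the start C1 is bound to B4 and already reaches the fourth site on Pd6. Pd6-C1 runs from 2.31 Å through 2.13 Å at the saddle point to 2.03 Å. At the start C1-B4 is 1.66 Å, at the saddle point 2.02 Å. Those are the bonds in play. At the transition state C1 stands opposite P3, and O2 opposite C5. Now the spectators. Pd6-O2 is 2.11 Å at the start and 2.13 Å at the transition state. At the transition state Pd6-C5 is 1.96 Å; it is 1.96 Å at the start and 1.95 Å at the end. On the boron side, the oxygens stay attached throughout. B4-O2 moves from 1.53 Å at the start to 1.47 Å in the transition structure and to 1.40 Å at the end. At the start the sum of the three oxygen-boron-oxygen angles at B4 is 331°, at the transition state 344°, at the end 360°. In the final form Pd6 carries both carbons, C1 and C5, along with P3 and O2, and B4 is a neutral boric acid unit held through O2. The potential was trained to match ωB97M-V with def2-TZVPD. Now for the energies. Values are gas-phase electronic energy, measured from the starting minimum. The path climbs to a saddle point 10.1 kcal/mol above the start. The path started from one starting conformer. Counted from the start, the final form is 3.0 kcal/mol lower. That leaves 13.1 kcal/mol for the reverse step.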